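`CCC/[C:6]([CH2:8]CC)=[O+:7]/[O-:9]>>CCC/[C:6](=[CH:8]/CC)[O:7][OH:9]`

`N#CC/[C:6]([CH2:8]C#N)=[O+:7]/[O-:9]>>N#CC/[C:6](=[CH:8]/C#N)[O:7][OH:9]`

As drawn, from left to right, either reaction is a 1,4-shift of a hydrogen from the syn alkyl group of a carbonyl oxide to its end oxygen.

The ethyl member and the cyano member differ in one group, ethyl in the first and cyano in the second, and each molecule carries its group twice: on C8, and at the matching place on the other arm of C6. Each reactant is a carbonyl oxide in which C6 is double-bonded to the positively charged O7, and O7 carries the negatively charged O9. C8 is a methylene carbon bound to C6, and H8 is one of its two hydrogens. In both reactions H8-O9 forms and H8-C8 breaks, while C8-C6 rises to a double bond and C6-O7 drops to a single bond. The group on C8 stands directly on a reacting atom, the carbon that gives up H8. Each product is an alkene with a hydroperoxy group on C6, the chain of O7, O9 and H8.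

No lower barrier is named where the two lie within 1.0 kcal/mol; either member's barrier starts from the reactant at its lowest located minimum; the level B3LYP-D3(BJ)/def2-SVP and the gas phase hold for every barrier here; both kinds of energy rest on the geometries computed at B3LYP-D3(BJ)/def2-SVP, and the harmonic frequencies are computed there too; zero-point-corrected means that the zero-point energy of the harmonic vibrations is added to the electronic energy.

In electronic energy, the ethyl member has a barrier of 18.4 kcal/mol and the cyano member one of 16.6 kcal/mol: the cyano member has the lower one, by 1.8 kcal/mol.

For the ethyl member the barrier in the zero-point-corrected energy is 15.7 kcal/mol, for the cyano member it is 14.2 kcal/mol; the cyano member's is the lower by 1.5 kcal/mol.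

The barriers move by -2.7 kcal/mol for the ethyl member and by -2.4 kcal/mol for the cyano member between electronic energy and the zero-point-corrected energy; the cyano member's barrier less the ethyl member's makes a gap of -1.8 kcal/mol before the change and of -1.5 kcal/mol after, a move of 0.3 kcal/mol.

Among 82 counted pairs that 38 reactions of the class form, a single barrier moves by a median of 2.7 kcal/mol, the gap of a pair by a median of 0.2 kcal/mol, signs left aside; eight of ten gaps keep within 0.4 kcal/mol; where the gap is called in electronic energy, in 54 pairs, the order holds in the zero-point-corrected energy in 52, turns in none and is too close to call in 2; the count holds this pair too.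

With a further pair of the class in view, the estimate of the gap in the zero-point-corrected energy is the gap in electronic energy, to within 0.4 kcal/mol in eight cases of ten; against a gap's 0.2 kcal/mol, a barrier's own median move is 2.7 kcal/mol: twice as much or more; how true the harmonic treatment is lies outside these numbers.

For this pair the gap's move is 0.3 kcal/mol: within the 0.4 kcal/mol of eight in ten; the order of the two holds, with the cyano member the lower in electronic energy as in the zero-point-corrected energy.

How often such an estimate holds was counted on some computed cases of the class; for further cases it may hold less often.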